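In `CO[C:8]([O:3][C@H:4](C(C)C)[CH:1]=[CH2:7])=[CH2:9]>>CO[C:8](=[O:3])[CH2:9][CH2:7]/[CH:1]=[CH:4]/C(C)C`, the C9-C7 bond forms between two terminal methylene carbons, and the O3-C4 bond breaks. The reactant is an open-chain ether in which O3 links C8 to C4. C8 is an alkene carbon: it bears O3 and a methoxy group, and its double bond runs to the terminal methylene carbon C9. C4 is a stereogenic carbon that carries one hydrogen, an isopropyl group and C1. C1 is the inner carbon of a vinyl group, whose double bond runs to the terminal methylene carbon C7. The reacting atoms C9, C8, O3, C4, C1 and C7 form a ring of six atoms at the saddle point, and this ring has a boat shape. As the new bond closes, C8-O3 rises to a double bond, and C9-C8 and C1-C7 drop to single bonds. C4-C1 rises to a double bond, drawn trans in the product. The product is a methyl ester with O3 as its carbonyl oxygen, and C9 and C7 now stand as two linked methylene groups between C8 and the alkene carbon C1. Of this reaction's class 42 reactions are computed by us and summarised on a card (the numbers of one class's reactions, counted together); each is, as drawn, a Claisen-type [3,3]-sigmatropic rearrangement of an allyl vinyl or allyl aryl ether, sulfide or amine; they all start from an allyl vinyl ether with a group on its oxygen-bearing allyl carbon and a methoxy or dimethylamino group on its oxygen-bearing vinyl carbon; where a reaction has more than one path, the card counts the one that passes through a boat-shaped saddle point and forms the new stereogenic double bond in the (E) form. A barrier counts from the minimum at the reactant end of the path; all energies are electronic, at ωB97M-V/def2-TZVP//B3LYP-D3(BJ)/def2-SVP in the gas phase. Eight of ten barriers of the card lie between 18.3 kcal/mol and 24.9 kcal/mol; the median is 22.8 kcal/mol. With each member left out in turn, the median of the others misses its barrier by 2.0 kcal/mol on the mean and comes within two kcal/mol for 60% of them. The card's estimate for this reaction, made without it, comes to 22.8 kcal/mol. Computed for this reaction itself, the barrier is 24.9 kcal/mol. This reaction's barrier falls at the upper edge of the span of eight of ten of the card's barriers, within 0.1 kcal/mol of that end. The estimate stands 2.1 kcal/mol too low, which is about as large as the 2.0 kcal/mol that the card errs by on the mean. At the saddle point, C9-C7: between 2.50 Å and 2.76 Å in eight of ten of the card's reactions, 2.61 Å by the card's estimate, 2.60 Å in the calculation; O3-C4: between 1.86 Å and 1.93 Å in eight of ten of the card's reactions, 1.88 Å by the card's estimate, 1.91 Å in the calculation.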